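The bonds to make in `CC(=O)c1ccc([C:7]#[N+:2][CH2-:9])cc1.[CH2:3]=[O:4]>>CC(=O)c1ccc([C:7]2=[N:2][CH2:9][O:4][CH2:3]2)cc1` are C7-C3 and C9-O4; the drawing shows none that breaks outright, N2-C7 drops from a triple to a double bond, and C3-O4 drops to a single bond. The step drawn here, read from left to right, is a 1,3-dipolar cycloaddition of a nitrile ylide to a carbonyl group. Partner A is `[CH2-:9][N+:2]#[C:7]c1ccc(C(C)=O)cc1`, which bears N2, C7 and C9, and partner B is `[CH2:3]=[O:4]`, which bears C3 and O4. C7 and C9 are the two ends of partner A, with N2 between them, and C3 and O4 are the two atoms of the double bond in partner B. The product is a five-membered ring holding one nitrogen and one oxygen. C7 carries a benzene ring with an acetyl group para to it, while C9 and C3 carry only hydrogens. That leaves three questions open: how long are the new bonds at the saddle point, which partner hands electrons to the other, and what does it cost to bend each partner into shape?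

The optimised saddle point has C7-C3 at 2.16 Å and C9-O4 at 2.51 Å at the transition state, with a single imaginary frequency of 188i cm-1. For comparison, the calculation has C7-C3 measuring 1.52 Å at the product end of the path and C9-O4 measuring 1.43 Å. Charges are IAO charges and bond orders are Wiberg bond orders in the IAO basis, at B3LYP-D3(BJ)/def2-SVP. At the saddle point, C7-C3 stands at 29% of its change in bond order at the transition state, and C9-O4 stands at 13% of its change in bond order. The carbon-oxygen bond of partner B shows a bond order of 1.67 for C3-O4. Overall, on average the two forming bonds stand at 21% of their change in bond order, and this is an early transition state.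

Now the electrons. Following the charge, partner A has given up 0.26 e of charge at the transition state, and partner B has taken up 0.26 e of charge at the transition state. The orbitals of the separate partners speak to the same question: the gap from the HOMO of partner B to the LUMO of partner A at B3LYP-D3(BJ)/def2-SVP, 5.2 eV, is larger than the gap from the HOMO of partner A to the LUMO of partner B at B3LYP-D3(BJ)/def2-SVP, 4.4 eV.

Next, the cost of bending. Here the level is ωB97M-V/def2-TZVP//B3LYP-D3(BJ)/def2-SVP in the gas phase, energies are told in free energy (low modes after Grimme, 1 M) and a barrier is measured from the complex of the two partners, save where something else is named. The electronic distortion energy of partner B at B3LYP-D3(BJ)/def2-SVP in the gas phase, 4.1 kcal/mol, is smaller than that of partner A, 7.8 kcal/mol. Set against that cost, the bent partners meet with an electronic interaction energy of -16.6 kcal/mol between the two distorted partners at the transition state at B3LYP-D3(BJ)/def2-SVP in the gas phase.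

Last comes the height of the climb and the place where the step ends. The path runs in one stage, with a 4.6 kcal/mol barrier at ωB97M-V/def2-TZVP//B3LYP-D3(BJ)/def2-SVP in the gas phase, in free energy (low modes after Grimme, 1 M), above the complex of the two partners. The step ends with a reaction energy of -54.9 kcal/mol at ωB97M-V/def2-TZVP//B3LYP-D3(BJ)/def2-SVP in the gas phase, in free energy (low modes after Grimme, 1 M), between the minima at the two ends of the path.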